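`O=CC[C:7](CC=O)=[O+:2][O-:3]`

The carbon C7 carries two identical arms, each a methylene group bearing an aldehyde group, and it is joined by a double bond to O2. O2 has a formal positive charge and is bonded in turn to O3, which has a formal negative charge. The reaction as drawn is `O=CC[C:7](CC=O)=[O+:2][O-:3]>>O=CC[C:7]1(CC=O)[O:2][O:3]1`. The step drawn here, read from left to right, is a closure of a carbonyl oxide to a dioxirane. C7-O3 forms, and a three-membered ring of C7, O2 and O3 closes. C7-O2 drops to a single bond, while O2 and O3 stay bonded to each other. Both arms are drawn alike on the two sides, with their aldehyde groups intact.

The saddle point and the minima on both sides were optimised at B3LYP-D3(BJ)/def2-SVP in gas phase, and each other level is a single point on those structures. How high is the barrier to this ring closure at the level of the geometry? What does each other level give for the same saddle point, and how far does each number stand from the first? Energies are given in electronic energy at B3LYP-D3(BJ)/def2-SVP in the gas phase, unless something else is named, and a barrier is counted from the reactant at its lowest located minimum. The calculation on the optimised structures gives a barrier of 22.8 kcal/mol in electronic energy above the reactant at its lowest located minimum at B3LYP-D3(BJ)/def2-SVP in the gas phase.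

The single points start with a barrier of 21.4 kcal/mol in electronic energy above the reactant at its lowest located minimum at B3LYP-D3(BJ)/6-31G(d)//B3LYP-D3(BJ)/def2-SVP in the gas phase. Next stands a barrier of 23.3 kcal/mol in electronic energy above the reactant at its lowest located minimum at PBE0-D3(BJ)/def2-TZVP//B3LYP-D3(BJ)/def2-SVP in the gas phase. The two levels that share a functional and differ in basis set give a barrier of 23.3 kcal/mol in electronic energy above the reactant at its lowest located minimum at ωB97X-D/6-311+G(d,p)//B3LYP-D3(BJ)/def2-SVP in the gas phase and a barrier of 23.3 kcal/mol in electronic energy above the reactant at its lowest located minimum at ωB97X-D/def2-TZVP//B3LYP-D3(BJ)/def2-SVP in the gas phase. The series closes with a barrier of 21.6 kcal/mol in electronic energy above the reactant at its lowest located minimum at ωB97M-V/def2-TZVP//B3LYP-D3(BJ)/def2-SVP in the gas phase.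

The two ends of the step have an energy difference of their own, and the optimised minima yield a reaction energy in electronic energy between the separate, relaxed molecules of the two sides at B3LYP-D3(BJ)/def2-SVP in the gas phase that comes to -19.8 kcal/mol. The single points, in the same order, begin with a reaction energy in electronic energy between the separate, relaxed molecules of the two sides at B3LYP-D3(BJ)/6-31G(d)//B3LYP-D3(BJ)/def2-SVP in the gas phase that comes to -20.5 kcal/mol. Then comes a reaction energy in electronic energy between the separate, relaxed molecules of the two sides at PBE0-D3(BJ)/def2-TZVP//B3LYP-D3(BJ)/def2-SVP in the gas phase that comes to -21.4 kcal/mol. The pair of basis sets gives a reaction energy in electronic energy between the separate, relaxed molecules of the two sides at ωB97X-D/6-311+G(d,p)//B3LYP-D3(BJ)/def2-SVP in the gas phase that comes to -21.8 kcal/mol and a reaction energy in electronic energy between the separate, relaxed molecules of the two sides at ωB97X-D/def2-TZVP//B3LYP-D3(BJ)/def2-SVP in the gas phase that comes to -22.5 kcal/mol. The series closes with a reaction energy in electronic energy between the separate, relaxed molecules of the two sides at ωB97M-V/def2-TZVP//B3LYP-D3(BJ)/def2-SVP in the gas phase that comes to -23.7 kcal/mol.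

How far, then, does each single-point barrier stand from that of the geometry's own level? Going from B3LYP-D3(BJ)/def2-SVP to B3LYP-D3(BJ)/6-31G(d)//B3LYP-D3(BJ)/def2-SVP, in electronic energy in the gas phase, lowers the barrier, counted from the reactant at its lowest located minimum, by 1.4 kcal/mol. Then, going from B3LYP-D3(BJ)/def2-SVP to PBE0-D3(BJ)/def2-TZVP//B3LYP-D3(BJ)/def2-SVP, in electronic energy in the gas phase, moves the barrier, counted from the reactant at its lowest located minimum, by 0.6 kcal/mol, which counts as about the same. For the pair of basis sets, going from B3LYP-D3(BJ)/def2-SVP to ωB97X-D/6-311+G(d,p)//B3LYP-D3(BJ)/def2-SVP, in electronic energy in the gas phase, moves the barrier, counted from the reactant at its lowest located minimum, by 0.5 kcal/mol, which counts as about the same. With the second member of that pair, going from B3LYP-D3(BJ)/def2-SVP to ωB97X-D/def2-TZVP//B3LYP-D3(BJ)/def2-SVP, in electronic energy in the gas phase, moves the barrier, counted from the reactant at its lowest located minimum, by 0.5 kcal/mol, which counts as about the same. Finally, going from B3LYP-D3(BJ)/def2-SVP to ωB97M-V/def2-TZVP//B3LYP-D3(BJ)/def2-SVP, in electronic energy in the gas phase, lowers the barrier, counted from the reactant at its lowest located minimum, by 1.2 kcal/mol.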